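Two alkynes meet one nitrone, `[CH2:9]=[N+:8]([O-:2])CC`. In that nitrone N8 carries an ethyl group, C9 is a methylene end, and O2 is the formally negative oxygen. The alkynes are `[CH:6]#[C:1]CCC(=O)OC` for the (methoxycarbonyl)methyl member and `[CH:6]#[C:1]COC(C)C` for the isopropoxy member. Both are terminal: C6 bears a hydrogen, and C1 bears a methylene group. Drawn with its labels, the reaction of the (methoxycarbonyl)methyl member is `CC[N+:8](=[CH2:9])[O-:2].COC(=O)CC[C:1]#[CH:6]>>CC[N:8]1[CH2:9][CH:6]=[C:1](CCC(=O)OC)[O:2]1`. C9-C6 forms and O2-C1 forms, so the drawn product has a five-membered ring of N8, C9, C6, C1 and O2.

The one change stands on the methylene attached to C1. That methylene bears the (methoxycarbonyl)methyl group in one member and the isopropoxy group in the other. The changed group is one atom removed from C1, and it sits on no atom that gains or loses a bond.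

The forecaster reasoned that neither group could act on the triple bond through conjugation. The forecaster thought that an oxygen one carbon from C1 would withdraw electron density slightly more than a carbonyl group two carbons away. A more electron-poor alkyne should then react a little more readily with the nitrone. The ether oxygen might also offer a weak attractive contact with the nitrone. The forecaster concluded that the isopropoxy member would have the lower barrier, and it reasoned that the remote effects would mostly cancel and leave a small gap.

Unless something else is named, an energy here is an electronic energy at ωB97M-V/def2-TZVP on geometries from B3LYP-D3(BJ)/def2-SVP in the gas phase and a barrier is counted from the separated molecules. The blind forecast that the isopropoxy member would have the lower barrier does not hold: the barrier in electronic energy above the separated molecules at ωB97M-V/def2-TZVP//B3LYP-D3(BJ)/def2-SVP in the gas phase for the isopropoxy member, 11.2 kcal/mol, is higher than that for the (methoxycarbonyl)methyl member, 10.0 kcal/mol. Between the two members, the barrier in electronic energy above the separated molecules at ωB97M-V/def2-TZVP//B3LYP-D3(BJ)/def2-SVP in the gas phase of the isopropoxy member lies 1.2 kcal/mol above that of the (methoxycarbonyl)methyl member. The blind forecast of 1.2 kcal/mol for the gap by which the isopropoxy member would lie below the other, both barriers taken in electronic energy above the separated molecules at ωB97M-V/def2-TZVP//B3LYP-D3(BJ)/def2-SVP in the gas phase, came out 2.4 kcal/mol too large.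

How far have C9-C6 and O2-C1 come at the two transition states, and what charges sit on C9, O2, C6 and C1? By bond order is meant the Wiberg bond order in the IAO basis, by charge the IAO charge, at B3LYP-D3(BJ)/def2-SVP. The two members are about the same in the mean share of their change in bond order that the two forming bonds have made, the charge on C9, the charge on O2, the charge on C6, the charge on C1 and the synchronicity, all at the transition state.

Where on the path do the two saddle points stand? The transition state is early in both members.

And where does the step end? The reaction energy in electronic energy between the separate, relaxed molecules of the two sides at ωB97M-V/def2-TZVP//B3LYP-D3(BJ)/def2-SVP in the gas phase for the (methoxycarbonyl)methyl member, -52.7 kcal/mol, and that for the isopropoxy member, -52.1 kcal/mol, are about the same.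

Last comes the pair of barriers from the method that supplied the geometries, where the barrier in electronic energy above the separated molecules at B3LYP-D3(BJ)/def2-SVP in the gas phase for the isopropoxy member, 6.0 kcal/mol, is higher than that for the (methoxycarbonyl)methyl member, 2.9 kcal/mol.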